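In `[CH:4]#[N+:5][NH-:9].CC(C)(C)OC[C:8]#[CH:3]>>CC(C)(C)OC[c:8]1[cH:4][n:5][nH:9][cH:3]1`, the tert-butoxymethyl group sits on C8, and its ether oxygen stands one carbon away from that reacting atom. C3, the other end of the triple bond, bears a hydrogen. C4 and N9 each bear a hydrogen too, and N5 stands between them, with a formal positive charge on N5 and a formal negative charge on N9. As drawn, from left to right, this step is a 1,3-dipolar cycloaddition of a nitrile imine to an alkyne. Partner A is `[CH:4]#[N+:5][NH-:9]`, which bears C4, N5 and N9, and partner B is `[CH:3]#[C:8]COC(C)(C)C`, which bears C3 and C8. Two bonds form, C4-C8 and N9-C3, and as drawn no bond breaks. The product is drawn with a ring of five atoms. Two quantities will follow these changes, and here by bond order is meant the Wiberg bond order in the IAO basis, by charge the IAO charge, at B3LYP-D3(BJ)/def2-SVP.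

The forecaster reasoned that the dipole was highly reactive and that the terminal alkyne was an easy partner. The forecaster assumed that the ether group on C8 would alter the electronics only slightly. These points should fix the height of the barrier. The forecaster reasoned that the carbon end of the dipole carried the larger frontier coefficient. On that reasoning C4-C8 should be shorter and further along than N9-C3 at the transition state. Lengths for both bonds were guessed on the same ground.

The optimised saddle point has C4-C8 at 2.30 Å and N9-C3 at 2.44 Å at the transition state. The forecast of 2.27 Å for C4-C8 turned out 0.03 Å too short, which counts as a hit. The forecast of 2.40 Å for N9-C3 turned out 0.04 Å too short, which counts as a hit.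

How far has each forming bond come? C4-C8 has made 17% of its change in bond order, and N9-C3 has made 16% of its change in bond order. The bond order of C4-C8 at the transition state, 0.23, and that of N9-C3, 0.20, are about the same. The blind forecast that C4-C8 would be further along than N9-C3 at the transition state does not hold: C4-C8 and N9-C3 are about equally far along at the transition state. The bonds within the two partners appear in the same structure as an N5-N9 bond order of 1.48 at the transition state, a C4-N5 bond order of 2.15 and a C8-C3 bond order of 2.64. Where between the two ends of the path does this structure lie? The saddle point is early. The path has a single stage.

Which pairing of frontier orbitals is the closer one? The gap from the HOMO of partner B to the LUMO of partner A at B3LYP-D3(BJ)/def2-SVP, 6.5 eV, is smaller than the gap from the HOMO of partner A to the LUMO of partner B at B3LYP-D3(BJ)/def2-SVP, 7.2 eV. And where does charge go on the way to the saddle point? Partner A starts with -0.21 e on C4 at the reactant end of the path and -0.42 e on N9. The same atoms then show -0.13 e on C4 at the transition state and -0.37 e on N9. Partner B starts with -0.06 e on C8 at the reactant end of the path and -0.20 e on C3. Its two carbons then show -0.08 e on C8 at the transition state and -0.22 e on C3.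

There remains the energy of the step, and here the level is ωB97M-V/def2-TZVP//B3LYP-D3(BJ)/def2-SVP in the gas phase, energies are told in electronic energy and a barrier is measured from the complex of the two partners, save where something else is named. The calculation gives a 12.6 kcal/mol barrier at ωB97M-V/def2-TZVP//B3LYP-D3(BJ)/def2-SVP in the gas phase, in electronic energy, above the complex of the two partners. The blind forecast of 10.0 kcal/mol for the barrier in electronic energy above the complex of the two partners at ωB97M-V/def2-TZVP//B3LYP-D3(BJ)/def2-SVP in the gas phase turned out 2.6 kcal/mol too low. The step ends with a -105.5 kcal/mol reaction energy at ωB97M-V/def2-TZVP//B3LYP-D3(BJ)/def2-SVP in the gas phase, in electronic energy, between the minima at the two ends of the path.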